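`C=[C:9]=[c:5]1[c:4](=O)[c:7]1=C>>C=[C:9]1[C:5](=[C:4]=O)[C:7]1=C`

On the way to the transition state, is it the ring carbon that bears the outside methylene group whose charge changes most?

As drawn, the starting material `C=[C:9]=[c:5]1[c:4](=O)[c:7]1=C` is a three-membered carbon ring with three groups on it: a carbonyl oxygen, a methylene group and an allene chain. The product `C=[C:9]1[C:5](=[C:4]=O)[C:7]1=C` is again a three-membered ring, now with two methylene groups and a ketene unit hanging off it. To get from one drawing to the other, C7-C9 forms and C4-C7 breaks.

Reactant end of the path, transition state, product end: in that order, the labelled atoms' IAO charges, at B3LYP-D3(BJ)/def2-SVP, in e: C9 0.08, 0.16, 0.05; C5 -0.13, -0.16, -0.23; C7 -0.05, 0.08, 0.05; C4 0.38, 0.36, 0.43.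

C7 is the ring carbon with the methylene group on it, bonded in the starting ring to the carbonyl carbon; among the labelled atoms C7 has become more positive by 0.13 e on the way to the transition state, more than any other.

The Wiberg bond orders (IAO basis, at B3LYP-D3(BJ)/def2-SVP) of the bonds that change, again at the reactant end of the path, the transition state and the product end: C7-C9 0.02, 0.41, 1.07; C4-C7 1.01, 0.93, 0.04; C5-C9 1.75, 1.54, 0.97; C4-C5 0.95, 1.11, 1.62.

C7-C9 joins that ring carbon to the middle carbon of the allene chain, while C4-C7 is the ring bond to the carbonyl carbon, and among the bonds that form or break the one furthest along at the transition state is C7-C9, which forms, at 37% of its change in bond order; the one least far along is C4-C7, which breaks, at 9%.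

A synchronicity of 1 would mean that the bonds that form or break (C7-C9 and C4-C7) have all gone through the same share of their change in bond order at the transition state; it is 0.38, and the bonds that only change their order are not counted in it.

The transition state has a single imaginary frequency of 354i cm-1; of the stretching of the two forming and breaking bonds in that mode C7-C9 makes up the largest share, 99%.

Added up over the changing bonds that end at one atom, the Wiberg orders at the reactant end of the path, at the transition state and at the product end come to: C7 (C7-C9 and C4-C7): 1.03, 1.34, 1.11, highest at the transition state.

For this swap of the carbonyl carbon out of the ring and the allene carbon into it, the calculation gives a barrier of 32.9 kcal/mol in electronic energy above the minimum at the reactant end of the path at ωB97M-V/def2-TZVP//B3LYP-D3(BJ)/def2-SVP in the gas phase.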